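`Cl[C:4]([CH:9]=[CH2:6])=[CH2:1].COC(=O)[C:5](Cl)=[CH2:8]`

Let us draw the ring of six reacting atoms on the board and walk round it: C1, C4, C9, C6, C8, C5, and back to C1. Four of them belong to the diene `[CH2:6]=[CH:9][C:4](=[CH2:1])Cl`, which carries a chlorine on C4. The other two, C8 and C5, are the double bond of `[CH2:8]=[C:5](Cl)C(=O)OC`, where C5 bears both a chlorine and the ester group. With its labels the whole step is `Cl[C:4]([CH:9]=[CH2:6])=[CH2:1].COC(=O)[C:5](Cl)=[CH2:8]>>COC(=O)[C@@:5]1(Cl)[CH2:1][C:4](Cl)=[CH:9][CH2:6][CH2:8]1`.

We read the changes straight off the drawing. C6-C8 forms and C1-C5 forms, two new bonds that close the cyclohexene `COC(=O)[C@:5]1(Cl)[CH2:8][CH2:6][CH:9]=[C:4](Cl)[CH2:1]1`. C6-C9 drops to a single bond, C4-C1 drops to a single bond, C8-C5 drops to a single bond, and C9-C4 rises to a double bond. The diene reacts s-cis and the approach is endo.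

Now the question that we came for. How high is the barrier of this one saddle point, and from which starting point do we count it? We fix our convention before any energy goes on the board: unless something else is named, an energy here is an electronic energy at ωB97M-V/def2-TZVP on geometries from B3LYP-D3(BJ)/def2-SVP in the gas phase, and a barrier is counted from the separated molecules.

On that footing we write down a barrier in electronic energy above the separated molecules at ωB97M-V/def2-TZVP//B3LYP-D3(BJ)/def2-SVP in the gas phase that comes to 17.5 kcal/mol.

What does the climb look like from the other starting point? Here the computed value is a barrier in electronic energy above the complex of the two partners at ωB97M-V/def2-TZVP//B3LYP-D3(BJ)/def2-SVP in the gas phase that comes to 20.9 kcal/mol.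

How far apart do the two zeros lie at the level of the geometry itself? In the calculation, counted from the complex of the two partners the barrier in electronic energy at B3LYP-D3(BJ)/def2-SVP in the gas phase is 5.7 kcal/mol higher than counted from the separated molecules. The depth of the complex is no sharp number here: in a double-zeta basis close partners borrow each other's basis functions, and that lowers both the complex and the transition state by a few kcal/mol against the separated molecules.

Next we keep every structure as it stands and change only the level. Set side by side, with the saddle point and the minima on both sides kept as optimised at B3LYP-D3(BJ)/def2-SVP, the barrier in electronic energy above the separated molecules in the gas phase comes to 9.8 kcal/mol at B3LYP-D3(BJ)/def2-SVP, 20.9 kcal/mol at B3LYP/6-31G(d), 14.4 kcal/mol at B3LYP-D3(BJ)/def2-TZVP, 8.2 kcal/mol at PBE0-D3(BJ)/def2-SVP and 17.5 kcal/mol at ωB97M-V/def2-TZVP.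

What remains is each shift against the geometry's own level, one line of the board at a time. With the other double-zeta description, in electronic energy in the gas phase, the change from B3LYP-D3(BJ)/def2-SVP to B3LYP/6-31G(d)//B3LYP-D3(BJ)/def2-SVP raises the barrier, counted from the separated molecules, by 11.2 kcal/mol (this shift includes the effect of dropping the dispersion correction). For the triple-zeta basis, in electronic energy in the gas phase, the change from B3LYP-D3(BJ)/def2-SVP to B3LYP-D3(BJ)/def2-TZVP//B3LYP-D3(BJ)/def2-SVP raises the barrier, counted from the separated molecules, by 4.7 kcal/mol. And for the other functional, in electronic energy in the gas phase, the change from B3LYP-D3(BJ)/def2-SVP to PBE0-D3(BJ)/def2-SVP//B3LYP-D3(BJ)/def2-SVP lowers the barrier, counted from the separated molecules, by 1.5 kcal/mol.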